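Before any number, look at what is drawn: `C[C@@H:7]1[O:3][CH:1]=[C:2]1OC(F)(F)F>>C/[CH:7]=[C:2](\OC(F)(F)F)[CH:1]=[O:3]`. The reactant holds a four-membered ring. In that ring, C7 carries a methyl group and a hydrogen, C2 carries the trifluoromethoxy group, and C1 carries a hydrogen. O3 joins C1 to C7, and C1 and C2 share the ring's double bond.

What must change on the way across the arrow? O3-C7 breaks and the ring opens. O3-C1 rises to a double bond, which leaves C1 as the carbon of an aldehyde group. C2-C7 rises to a double bond, and C1-C2 drops to a single bond. The methyl group stays on C7 and the trifluoromethoxy group stays on C2. The step drawn here, read from left to right, is a four-electron ring opening of a 2H-oxete.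

That much comes from the drawing alone. A sceptic now has four things to ask of "the barrier". How high is it, from which point is it counted, what happens to it at other levels on the same geometries, and where does the step end?

A barrier needs stated terms. Here the level is ωB97M-V/def2-TZVP//B3LYP-D3(BJ)/def2-SVP in the gas phase and the energies are given in electronic energy, unless something else is named; a barrier is counted from the reactant at its lowest located minimum. On those terms, the calculation gives a 25.8 kcal/mol barrier in electronic energy above the reactant at its lowest located minimum at ωB97M-V/def2-TZVP//B3LYP-D3(BJ)/def2-SVP in the gas phase.

Is that starting point the only one to examine? The path has a minimum of its own at its reactant end, and a barrier can be counted from there too. The step then has a 25.7 kcal/mol barrier in electronic energy above the minimum at the reactant end of the path at ωB97M-V/def2-TZVP//B3LYP-D3(BJ)/def2-SVP in the gas phase.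

Now keep the structures and change the level, since a quoted barrier belongs to the method behind it as well as to the molecule. With the saddle point and the minima on both sides kept as optimised at B3LYP-D3(BJ)/def2-SVP, the barrier in electronic energy above the reactant at its lowest located minimum in the gas phase comes to 22.6 kcal/mol at B3LYP-D3(BJ)/def2-SVP, 22.1 kcal/mol at B3LYP-D3(BJ)/6-31G(d), 25.5 kcal/mol at ωB97X-D/6-311+G(d,p), 26.0 kcal/mol at ωB97X-D/def2-TZVP and 25.8 kcal/mol at ωB97M-V/def2-TZVP.

How far does each level stand from the one that produced the geometries? Take them in the order of that row. Going from B3LYP-D3(BJ)/def2-SVP to B3LYP-D3(BJ)/6-31G(d)//B3LYP-D3(BJ)/def2-SVP, in electronic energy in the gas phase, moves the barrier, counted from the reactant at its lowest located minimum, by 0.5 kcal/mol, which counts as about the same. What of the next level in the row? Going from B3LYP-D3(BJ)/def2-SVP to ωB97X-D/6-311+G(d,p)//B3LYP-D3(BJ)/def2-SVP, in electronic energy in the gas phase, raises the barrier, counted from the reactant at its lowest located minimum, by 2.8 kcal/mol. And the one after it? Going from B3LYP-D3(BJ)/def2-SVP to ωB97X-D/def2-TZVP//B3LYP-D3(BJ)/def2-SVP, in electronic energy in the gas phase, raises the barrier, counted from the reactant at its lowest located minimum, by 3.4 kcal/mol.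

One question remains: where does the step lead once the saddle point is passed? The open-chain product is the end of the path, and two levels report on it.

The ring opening has a -31.4 kcal/mol reaction energy in electronic energy between the minima at the two ends of the path at B3LYP-D3(BJ)/def2-SVP in the gas phase.

The step also has a -27.8 kcal/mol reaction energy in electronic energy between the minima at the two ends of the path at ωB97M-V/def2-TZVP//B3LYP-D3(BJ)/def2-SVP in the gas phase.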